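What does it cost to carry these two molecules to the point where an oxygen-hydrogen bond gives way? The step as drawn is `FC(F)[C:3](C(F)F)=[O+:6][O-:5].CC[OH:1]>>CC[O:1][C:3](C(F)F)(C(F)F)[O:6][OH:5]`. As drawn, from left to right, this step is an addition of the O-H bond of a single water or alcohol molecule across a carbonyl oxide, computed in the gas phase. Partner A is `[O-:5][O+:6]=[C:3](C(F)F)C(F)F`, which bears C3, O5 and O6, and partner B is `CC[OH:1]`, which bears O1 and H1.

Start with the drawing. C3 bears two difluoromethyl groups and a double bond to O6, which carries the positive formal charge, while O5 carries the negative one. Two bonds form, C3-O1 and O5-H1. One bond breaks, O1-H1. C3-O6 drops to a single bond, and the two difluoromethyl groups stay on C3. Do these changes keep pace with each other, and what does each partner pay for them?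

Take the saddle point. The optimised structure has lengths of 2.09 Å for C3-O1 and 1.66 Å for O5-H1 and 1.02 Å for O1-H1 at the transition state. What was O1-H1 at the start? The path opens with an O1-H1 distance of 0.98 Å at the reactant end of the path. For the two new bonds, the product has a C3-O1 distance of 1.38 Å at the product end of the path and an O5-H1 distance of 0.97 Å.

Lengths alone leave the progress of each bond open, and for that a yardstick is needed: the charges are IAO charges and the bond orders are of Wiberg's kind, in the IAO basis, at B3LYP-D3(BJ)/def2-SVP. C3-O1 has covered 24% of the way to its product bond order at the transition state. Of the two bonds at H1, O5-H1 and O1-H1 are about equally far along at the transition state. On average the three forming and breaking bonds stand at 17% of their change in bond order at the transition state, and this is an early transition state.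

Which partner gives electrons on the way there? Partner B has given up 0.12 e of charge at the transition state, and partner A has taken up 0.12 e of charge at the transition state. Which pairing of frontier orbitals lies closer? The gap from the HOMO of partner A to the LUMO of partner B at B3LYP-D3(BJ)/def2-SVP, 8.9 eV, is larger than the gap from the HOMO of partner B to the LUMO of partner A at B3LYP-D3(BJ)/def2-SVP, 3.7 eV.

Now for the energies: energies are given in electronic energy at ωB97X-D/def2-TZVP//B3LYP-D3(BJ)/def2-SVP in the gas phase and a barrier is counted from the complex of the two partners, unless something else is named. What does it cost to bend each partner into its saddle-point shape? The electronic distortion energy of partner B at B3LYP-D3(BJ)/def2-SVP in the gas phase, 1.7 kcal/mol, is smaller than that of partner A, 11.6 kcal/mol. Between the bent partners the calculation finds an electronic interaction energy of -26.2 kcal/mol between the two distorted partners at the transition state at B3LYP-D3(BJ)/def2-SVP in the gas phase.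

How high is the barrier, and how much does the answer depend on the method? Level after level on the same structures (the saddle point and the minima on both sides, from B3LYP-D3(BJ)/def2-SVP), the barrier in electronic energy above the complex of the two partners in the gas phase reads 1.5 kcal/mol at B3LYP-D3(BJ)/def2-SVP, 3.2 kcal/mol at B3LYP-D3(BJ)/def2-TZVP, 0.9 kcal/mol at M06-2X/6-31G(d), 1.0 kcal/mol at PBE0-D3(BJ)/def2-SVP and 4.1 kcal/mol at ωB97X-D/def2-TZVP.

Where does the step end? The path closes with a -44.8 kcal/mol reaction energy in electronic energy between the minima at the two ends of the path at ωB97X-D/def2-TZVP//B3LYP-D3(BJ)/def2-SVP in the gas phase.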